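`C[C:3](=O)[n:5]1[n:9][c:4](C)[cH:1][cH:8]1`

In the reactant an acetyl group stands on the ring nitrogen N5, and a methyl group stands on C4, the ring carbon bonded to the other ring nitrogen, N9. The reaction as drawn is `C[C:3](=O)[n:5]1[n:9][c:4](C)[cH:1][cH:8]1>>C[C:3](=O)[n:9]1[c:4](C)[cH:1][cH:8][n:5]1`. The steps of its class are taken from two public data sets and computed anew: those in which the same pattern of bonds between the same elements forms, breaks and changes in order.

What is the reactant? It is a pyrazole: a ring of five atoms, going round as N5, N9, C4, C1 and C8, with the two nitrogens bonded to each other. N5 is joined to C3, the carbonyl carbon of the acetyl group, and to C8. N9 bears no substituent. C1 and C8 each carry one hydrogen.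

Which bonds change at the acetyl group? The acetyl group changes nitrogen in this step. The N5-C3 bond breaks. The C3-N9 bond forms. C3 keeps its oxygen and its own methyl group, and it stays a carbonyl carbon.

What happens to the double bonds of the ring? As drawn, the reactant has them at C4-N9 and C8-C1, with N5-C8 and C4-C1 as single bonds. The C4-N9 bond drops to a single bond. The C8-C1 bond drops to a single bond. The N5-C8 bond rises to a double bond. The C4-C1 bond rises to a double bond. C1 and C8 keep their hydrogens, and C4 keeps its methyl group.

What is new in the product? It is an isomer of the reactant and again a pyrazole. The acetyl group now stands on N9, directly beside the methyl-bearing carbon C4, and N5 bears no substituent.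

Barriers from the minimum at the reactant end of the path, in electronic energy, in the gas phase, on geometries optimised at B3LYP-D3(BJ)/def2-SVP. -0.4 kcal/mol: by so much this step's barrier moves from M06-2X/def2-TZVP, 43.5 kcal/mol, to ωB97M-V/def2-TZVP, 43.1 kcal/mol. Eight of ten of the 59 steps of its class computed alike show a move between -1.8 kcal/mol and +0.6 kcal/mol, with a median of -0.1 kcal/mol: this step lies inside that span. Between M06-2X/def2-TZVP and ωB97M-V/def2-TZVP the class's median move is small, -0.1 kcal/mol: on a next step of this class computed alike it is the allowance that counts: 1.7 kcal/mol around the barrier at M06-2X/def2-TZVP with the median added, as in eight of ten or more of these steps. For this step too the sum came within the allowance: 43.4 kcal/mol, 0.3 kcal/mol from its barrier at ωB97M-V/def2-TZVP; without the median added the miss is 0.4 kcal/mol; this step is one of the 59 steps counted.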